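In `C[C:3]([CH3:5])=[CH:10][CH-:6][N+:9]#[C:1]C(F)(F)F>>C[C:3](=[CH2:5])/[CH:10]=[CH:6]\[N:9]=[CH:1]\C(F)(F)F`, a trifluoromethyl group sits on C1, and two methyl groups sit on C3, one of them the C5 that carries H5. The step drawn here, read from left to right, is a [1,6] shift of hydrogen from a methyl group, cis to the dipole on the far carbon of the vinyl group, to the nitrile carbon of a C-vinyl nitrile ylide, giving a 2-azatriene. The reactant is neutral overall and bears its formal charges on adjacent atoms: the negative charge on C6, which carries one hydrogen, and the positive charge on N9, which stands between C6 and C1. C10, also with one hydrogen, links C6 to C3 and is joined to C3 by a double bond. The reacting atoms C5 and C1 are the two ends of a chain of six heavy atoms, running C5, C3, C10, C6, N9, C1. Across that chain H5 passes from one end to the other: the bond H5-C5 breaks and the bond H5-C1 forms. C5-C3 rises to a double bond, C3-C10 drops to a single bond, and C10-C6 rises to a double bond. The product is drawn uncharged, with a methylene end at C5, and C1 now bears the former H5 beside the trifluoromethyl group, with a double bond to N9. Barriers from the reactant at its lowest located minimum, in electronic energy, in the gas phase, on geometries optimised at B3LYP-D3(BJ)/def2-SVP. At B3LYP/def2-SVP this step's barrier is 16.4 kcal/mol, at B3LYP-D3(BJ)/def2-SVP 14.1 kcal/mol: a move by -2.3 kcal/mol. Eight of ten of the 166 steps of its class computed alike show a move between -3.2 kcal/mol and -0.7 kcal/mol, with a median of -1.9 kcal/mol: this step lies inside that span. For a next step computed alike, put the B3LYP-D3(BJ)/def2-SVP barrier at the B3LYP/def2-SVP barrier plus the class's median, allowance 1.3 kcal/mol: no fewer than eight of ten counted steps lay within the allowance. With no median added, this step's two barriers, 16.4 kcal/mol and 14.1 kcal/mol, are 2.3 kcal/mol apart; the sum with the median is 14.5 kcal/mol, 0.4 kcal/mol the distance left: within the allowance. The 166 steps counted include this step.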